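What sits on the reacting atoms can be read straight off the drawing: `COC(=O)[N-:5][N+:4](C)=[CH2:6].CO[CH:7]=[CH2:2]>>COC(=O)[N:5]1[N:4](C)[CH2:6][CH2:2][C@@H:7]1OC`. The first molecule holds a chain of three atoms, N5, N4 and C6. N5 carries the formal negative charge and a methoxycarbonyl group, joined through its carbonyl carbon. N4 carries the formal positive charge and a methyl group, and it is double-bonded to C6. C6 is a bare methylene end, with two hydrogens and no substituent. The second molecule is methyl vinyl ether. Its double bond runs between C7 and C2: C7 holds the methoxy group and one hydrogen, and C2 is a bare methylene end. As drawn, from left to right, this step is a 1,3-dipolar cycloaddition of an azomethine imine to an alkene.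

Two bonds form in this step, and they tie the two ends of the three-atom chain to the two ends of the alkene. C6-C2 forms between the methylene end of the chain and the methylene end of the ether. N5-C7 forms between the nitrogen with the methoxycarbonyl group and the carbon with the methoxy group. C6-N4 drops to a single bond, and C2-C7 drops to a single bond. The new thing in the product is a five-membered ring with the two nitrogens next to each other, and it carries no formal charges. C7 is now a stereocentre, bearing the methoxy group, one hydrogen and the ring nitrogen N5. The transition state taken for this step is the endo one.

Both barriers are electronic energies in the gas phase, counted from the complex of the two partners, on geometries from B3LYP-D3(BJ)/def2-SVP. The barriers here count from the complex to which the two molecules first bind: at B3LYP-D3(BJ)/def2-SVP it lies 6.8 kcal/mol below them, and from them the barrier would read -0.5 kcal/mol, a negative number. One caution: in a basis of this size each partner borrows the other's basis functions once the two are close, which lowers the complex and the transition state by a few kcal/mol against the separated molecules (basis-set superposition). From B3LYP-D3(BJ)/def2-SVP to B3LYP-D3(BJ)/def2-TZVP this step's barrier goes from 6.3 kcal/mol to 7.7 kcal/mol: by +1.4 kcal/mol. Its class, 133 steps computed alike, has a median of +2.3 kcal/mol for that change, with eight of ten from +1.6 kcal/mol to +2.9 kcal/mol: this step lies under the lower end of that span. In eight of ten or more of these steps the class's median, added to the barrier at B3LYP-D3(BJ)/def2-SVP, gave the barrier at B3LYP-D3(BJ)/def2-TZVP to within 0.7 kcal/mol: on a next step of the class computed alike allow for that much. For this step the sum did not come within the allowance: 8.6 kcal/mol, 0.9 kcal/mol from its barrier at B3LYP-D3(BJ)/def2-TZVP; without the median added the miss is 1.4 kcal/mol; this step is itself among the 133 steps counted.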